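On seeing `C=C(C)CNC(O)C#N` beside `CC(C)(C#N)CNC=O`, the forecaster pictured one cyclic event, a group transfer in which the cyano group would migrate between two carbons while a hydrogen crosses to the alkene end.

What do the drawn structures demand? In the labelled reaction `C[C:5](CN[CH:2]([C:7]#N)[OH:3])=[CH2:8]>>C[C:5](CN[CH:2]=[O:3])([C:7]#N)[CH3:8]` the hydroxyl hydrogen H3 leaves O3 and ends up on the methylene carbon C8. The cyano carbon C7 leaves C2 and ends up on C5, which becomes a quaternary carbon. O3-H3 breaks and C2-C7 breaks. C8-H3 forms and C5-C7 forms. C2-O3 rises to a double bond, and C5-C8 drops to a single bond. The reacting atoms H3, O3, C2, C7, C5 and C8 make up a ring of six atoms at the transition state.

How high would the climb be? The forecaster reasoned that moving a cyano group from carbon to carbon should cost more than a plain hydrogen shift, since the cyano carbon would have to be bound to two carbons at once. It reasoned that the hydrogen transfer would help by making the cyanohydrin carbon more carbonyl-like, and that the nitrogen on that carbon would support the growing carbonyl. These aids were expected to repay only part of the cost of stretching a carbon-carbon bond.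

Where would the cyano carbon stand at the top? The forecaster pictured it roughly midway between the carbon it leaves and the carbon it joins. The breaking bond was expected to be the shorter of the two, because the forecaster thought that the carbonyl would develop late and that the bond to the quaternary carbon would close last. Set against the strongly released energy it expected, the forecaster judged that the amount of reorganisation should leave the transition state central.

Now the energy, and its convention: energies are given in electronic energy at M06-2X/def2-TZVP//B3LYP-D3(BJ)/def2-SVP in the gas phase, unless something else is named, and a barrier is counted from the minimum at the reactant end of the path. For this step the calculation finds a barrier of 63.2 kcal/mol in electronic energy above the minimum at the reactant end of the path at M06-2X/def2-TZVP//B3LYP-D3(BJ)/def2-SVP in the gas phase. The blind forecast of 37.0 kcal/mol for the barrier in electronic energy above the minimum at the reactant end of the path at M06-2X/def2-TZVP//B3LYP-D3(BJ)/def2-SVP in the gas phase was 26.2 kcal/mol too low. The other end of the path lies at a -35.9 kcal/mol reaction energy in electronic energy between the minima at the two ends of the path at M06-2X/def2-TZVP//B3LYP-D3(BJ)/def2-SVP in the gas phase.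

What kind of saddle point is this? The optimised structure has a single imaginary frequency of 1337i cm-1, and the path has a single stage. Within that mode, of the stretching of the four forming and breaking bonds in the imaginary mode, O3-H3 makes up 54%, and of the stretching of the four forming and breaking bonds in the imaginary mode, C8-H3 makes up 43%.

Next the bond that the cyano group gives up. It starts from a C2-C7 distance of 1.50 Å at the reactant end of the path and shows a C2-C7 distance of 1.75 Å at the transition state. The forecast of 2.05 Å for C2-C7 was 0.30 Å too long.

Then the bond that the cyano group makes. The saddle point has a C5-C7 distance of 2.03 Å, and the path ends with a C5-C7 distance of 1.48 Å at the product end of the path. On this length, the blind forecast of 2.20 Å for C5-C7 at the transition state was 0.17 Å too long.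

Where is the hydrogen meanwhile? It sits between its two partners, with an O3-H3 distance of 1.32 Å and a C8-H3 distance of 1.29 Å.

How far has each bond come? A word on the measures: charges are IAO charges and bond orders are Wiberg bond orders in the IAO basis, at B3LYP-D3(BJ)/def2-SVP. For the two bonds to hydrogen, O3-H3 has covered 58% of the way to its product bond order at the transition state, and C8-H3 has covered 53% of the way to its product bond order. For the two bonds to the cyano carbon, C2-C7 has covered 36% of the way to its product bond order, and C5-C7 has covered 38% of the way to its product bond order. In the calculation along the path C5-C7 and C2-C7 change together. Over the whole set, on average the four forming and breaking bonds stand at 46% of their change in bond order at the transition state.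

That leaves the place of the saddle point on the path: the blind forecast that the transition state would be central holds: this is a central transition state.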